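In `C[C:9]([CH3:6])=[CH:3][CH-:8][N+:5]#[C:1]C#N>>C[C:9](=[CH2:6])/[CH:3]=[CH:8]\[N:5]=[CH:1]\C#N`, C9 carries two methyl groups, one of which is C6, the carbon that holds H6, while C1 carries a cyano group and stands triply bound to N5. The step drawn here, read from left to right, is a [1,6] shift of hydrogen from a methyl group, cis to the dipole on the far carbon of the vinyl group, to the nitrile carbon of a C-vinyl nitrile ylide, giving a 2-azatriene. The reactant is drawn with a positive formal charge on N5 and a negative formal charge on C8, which bears one hydrogen and is joined to C3, the vinyl carbon doubly bound to C9. The H6-C6 bond breaks and the H6-C1 bond forms. C6-C9 rises to a double bond, C9-C3 drops to a single bond, and C3-C8 rises to a double bond. The product carries no formal charges, with a methylene end at C6, and C1 now bears the former H6, the cyano group and a double bond to N5. The two barriers told here count from the reactant at its lowest located minimum; in this class one molecule passes through the saddle point; all at B3LYP-D3(BJ)/def2-SVP in the gas phase, the geometries and harmonic frequencies too. The zero-point energy is the vibrational energy left at absolute zero; the saddle point's share less the starting point's is added to the electronic barrier. This step has an electronic barrier of 13.5 kcal/mol; with zero-point energy it stands at 11.0 kcal/mol: a correction of -2.5 kcal/mol. A median correction of -2.2 kcal/mol comes from 166 counted steps of the class; the range -2.5 kcal/mol to -2.0 kcal/mol covers four of five; the step told here lies at the lower end of that range. Take 2.2 kcal/mol off a further step's electronic barrier to estimate its barrier with zero-point energy; of the class's counted steps at least four in five lay within the margin, 0.3 kcal/mol. Here: 13.5 kcal/mol less 2.2 kcal/mol leaves 11.3 kcal/mol, against 11.0 kcal/mol computed: 0.3 kcal/mol apart, inside the margin.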